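I start with the drawn step, `CC(=O)O[C:1]1=[CH:3][CH2:5][C:8](=O)[O:2][C@H:6]1C>>CC(=O)O/[C:1]([CH:3]=[CH2:5])=[CH:6]/C.O=[C:8]=[O:2]`, and with the groups on its ring. C1 carries an acetoxy group through an oxygen. C6 sits next to C1 and carries a methyl group and one hydrogen. C8 is a carbonyl carbon, and its ring neighbour O2 makes the ring an ester. C5 is a methylene with two hydrogens, between C3 and C8. C3 has one hydrogen and shares the ring double bond with C1. The ring of the reactant has six atoms, five carbons and one oxygen.

Now the bonds. I list what has to happen. C5-C8 breaks. C6-O2 breaks. No new bond forms. C1-C6 rises to a double bond. C5-C3 rises to a double bond. C3-C1 drops to a single bond. O2-C8 rises to a double bond. C8 and its two oxygens end up in carbon dioxide. The chain left behind keeps the acetoxy group on C1 and the methyl group on C6.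

As drawn, from left to right, this step is a retro-hetero-Diels-Alder loss of carbon dioxide from a 3,6-dihydro-2-pyranone to a diene.

I have no computed number yet. What do the structures alone suggest?

The forecaster reasoned that a strong carbon-carbon bond and an ester carbon-oxygen bond would both have to loosen. In the forecaster's view, the acetoxy group and the methyl group would lower the barrier against an unsubstituted ring by stabilizing a polarized transition state. The forecaster reasoned that stretching C6-O2 would put partial positive charge on C6. The forecaster mistakenly expected that charge to spread toward C1, where the ester oxygen could donate into it, but allylic resonance carries it to C3, not to the middle carbon C1. The methyl group on C6 should help to stabilize the charge. The forecaster mistook C5, which is also bonded to the alkene carbon C3 and so is allylic, for a carbon with only hydrogens and a carbonyl neighbour, and reasoned that charge placed on it by stretching C5-C8 would be far less comfortable. So C6-O2 should change before C5-C8. Both bonds should still be in progress at a single saddle point, so one stage was expected, with no intermediate. The forecaster judged that the transition state would be central.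

I commit to following the path now, from the reactant end. Bond orders are Wiberg bond orders in the IAO basis and charges are IAO charges. Barriers are counted from the minimum at the reactant end of the path; unless something else is named they are given in electronic energy, in the gas phase, at B3LYP-D3(BJ)/def2-SVP.

My stop on the climb is at the two ring bonds that break. At 23% of the stretch of the path in which the bonds change the electronic energy at B3LYP-D3(BJ)/def2-SVP in the gas phase is 27.7 kcal/mol above the minimum at the reactant end of the path, with C5-C8 at 1.56 Å (bond order 0.90), C6-O2 at 1.91 Å (0.65).

Now I go to the top of the climb. Where does it lie? The transition state lies at 56% of the stretch of the path in which the bonds change. The blind forecast that the transition state would be central holds: judged by how far the bond changes have come, the transition state is central.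

What do the two ring bonds look like at that spot? At 56% of the stretch of the path in which the bonds change the electronic energy at B3LYP-D3(BJ)/def2-SVP in the gas phase is 41.5 kcal/mol above the minimum at the reactant end of the path, with C5-C8 at 1.79 Å (bond order 0.59), C6-O2 at 2.26 Å (0.23).

I want the height of this saddle as a number of its own. The calculation gives a barrier of 41.5 kcal/mol in electronic energy above the minimum at the reactant end of the path at B3LYP-D3(BJ)/def2-SVP in the gas phase. Beside it stands a barrier of 47.9 kcal/mol in electronic energy above the minimum at the reactant end of the path at ωB97M-V/def2-TZVP//B3LYP-D3(BJ)/def2-SVP in the gas phase. On the height, the blind forecast of 36.0 kcal/mol for the barrier in electronic energy above the minimum at the reactant end of the path at B3LYP-D3(BJ)/def2-SVP in the gas phase came out 5.5 kcal/mol too low.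

Now the sequence. Do the two ring bonds change together or one after the other? I check each bond on its own. C6-O2 reaches half of its change at 41% of the stretch of the path in which the bonds change. Then C5-C8 reaches half of its change at 63% of that stretch. At the transition state, C5-C8 is less advanced than C6-O2. As for that sequence, the blind forecast that C6-O2 would change before C5-C8 along the path holds: along the path C6-O2 changes before C5-C8. The forecast that the path would run in one stage holds: along the path the bonds change in one stage.

I go past the saddle and read the same two bonds once more. At 97% of the stretch of the path in which the bonds change the electronic energy at B3LYP-D3(BJ)/def2-SVP in the gas phase is 23.4 kcal/mol above the minimum at the reactant end of the path, with C5-C8 at 2.34 Å (bond order 0.09), C6-O2 at 2.51 Å (0.02). The point at 97% of that stretch is not the path's end: its energy stands 23.3 kcal/mol above the minimum at the product end of the path. The calculation ends with a reaction energy in electronic energy between the minima at the two ends of the path at B3LYP-D3(BJ)/def2-SVP in the gas phase that comes to 0.1 kcal/mol.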